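The case concerns two small partners, and the structures as drawn already say which groups sit on the reacting atoms. In `[CH2:6]=[NH+:3][CH2-:1]`, the middle atom N3 bears one hydrogen and the formal positive charge. It is joined by a double bond to C6, a methylene carbon, and by a single bond to C1, a methylene carbon with the formal negative charge. Both ends of this dipole carry hydrogens alone. In `COC(=O)O[CH:2]=[CH2:4]`, C2 carries the methoxycarbonyloxy group through an oxygen atom, and that group ends in a methoxy group on the far side of its carbonyl carbon. C4, the other alkene carbon, is a methylene end with no substituent. The step as drawn is `[CH2:6]=[NH+:3][CH2-:1].COC(=O)O[CH:2]=[CH2:4]>>COC(=O)O[C@H:2]1[CH2:1][NH:3][CH2:6][CH2:4]1`. As drawn, from left to right, this step is a 1,3-dipolar cycloaddition of an azomethine ylide to an alkene.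

Two bonds form, C6-C4 and C1-C2. The product has a five-membered ring made up of C2, C1, N3, C6 and C4, with the methoxycarbonyloxy group on C2 and with N3 as a neutral ring nitrogen that keeps its hydrogen. On the dipole side, C6-N3 drops to a single bond. On the alkene side, C4-C2 drops to a single bond. The case treated here is the endo transition state, in which the reacting atoms form a ring of five atoms.

Two conventions apply throughout. Here the level is B3LYP-D3(BJ)/def2-SVP in the gas phase, energies are told in electronic energy and a barrier is measured from the complex of the two partners, save where something else is named. Charges are IAO charges and bond orders are Wiberg bond orders in the IAO basis.

The atoms to look at along the path are C6 facing C4 and C1 facing C2. In the calculation, once 25% of the stretch of the path in which the bonds change lies behind, the electronic energy at B3LYP-D3(BJ)/def2-SVP in the gas phase has come to 2.7 kcal/mol above the complex of the two partners; C6-C4 measures 2.68 Å (bond order 0.14), C1-C2 measures 2.65 Å (0.14).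

Where does the transition state lie? 38% of the stretch of the path in which the bonds change lies before the transition state. The saddle point represents a barrier that comes to 3.4 kcal/mol above the complex of the two partners, in electronic energy at B3LYP-D3(BJ)/def2-SVP in the gas phase. Beside it stands a barrier that comes to 4.5 kcal/mol above the complex of the two partners, in electronic energy at ωB97M-V/def2-TZVP//B3LYP-D3(BJ)/def2-SVP in the gas phase.

How far have the forming bonds come at that saddle point? The two forming bonds have made 23% of their change in bond order at the transition state, on average: by that measure (under 40% early, over 60% late) it is early; where it lies on the way, in per cent of the stretch, is another measure. Along the path the bonds change in one stage.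

Do C6-C4 and C1-C2 change together, or one after the other? Along the path C1-C2 and C6-C4 change together. Taking each bond on its own, C6-C4 is half changed at 57% of the stretch of the path in which the bonds change, and C1-C2 is half changed at 57% of that stretch.

Looking again at C6-C4 and C1-C2, once 97% of the stretch of the path in which the bonds change lies behind, the electronic energy at B3LYP-D3(BJ)/def2-SVP in the gas phase has come to 49.0 kcal/mol below the complex of the two partners; C6-C4 measures 1.74 Å (bond order 0.92), C1-C2 measures 1.71 Å (0.91).

The point at 97% of that stretch is not the path's end: its energy stands 12.0 kcal/mol above the minimum at the product end of the path. The step as a whole has a reaction energy of -61.0 kcal/mol between the minima at the two ends of the path, in electronic energy at B3LYP-D3(BJ)/def2-SVP in the gas phase. For steps of this kind the more reliable ωB97M-V/def2-TZVP puts the reaction energy about 9 kcal/mol lower than B3LYP-D3(BJ)/def2-SVP does, which would make it about -70 kcal/mol for this step.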